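How high is the barrier to this motion? You can begin to answer that from the drawing, provided you keep your eye on the labels.

`c1[c:8]([c:7](-[n:6]2[n:2]c(c3[c:4]2[CH2:1]C(CC3=O)(C)C)C)[cH:5]cc1)[CH2:3]C`

The moving part is the bond N6-C7, which joins a pyrazole ring to a benzene ring. The pyrazole is fused to a six-membered ketone ring, and the benzene ring carries an ethyl group. The source of both energies and geometries is OrbMol v2, a neural network potential. Now, what does the motion actually do? The motion is the passage of two joined aromatic rings through one plane. Around N6-C7, C8 bears a methylene carbon, C5 bears a hydrogen, C4 belongs to a fused ring and N2 is bare. In the flat form C4 lines up with C5, and N2 with C8.

The forecaster read each side of the bond as having one bulky flank and one small flank, and judged this passage the easier of the two, with bulky paired against small each time. At the start, the forecaster reasoned, the ethyl group and the ring methylene pushed the rings well out of plane, while some conjugation between the electron-rich pyrazole and the benzene ring held them short of a right angle. On the way through, the main cost was taken to be H5 pressing against the methylene that C4 bears, with a lesser cost from the ethyl methylene meeting the lone pair on N2. That second contact seemed softened by a weak attraction between H3 and N2, and by the freedom of the ethyl group to turn its methyl out of plane. The wide exterior angles of the five-membered ring looked able to ease both contacts, and regained conjugation looked able to repay part of the strain. The forecaster therefore settled on a modest barrier.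

What did the calculation give? The zero is the starting form, in gas-phase electronic energy, except where stated. The answer to your opening question is a barrier of 10.5 kcal/mol in electronic energy, and beside it stands a free energy barrier of 11.9 kcal/mol at 298 K (low modes treated after Grimme). The path began from a single starting conformer. The forecast of 4.5 kcal/mol for the barrier in electronic energy came out 6.0 kcal/mol too low.

What happens to the two rings along the way? At the transition state the twist of one ring against the other comes to 7°; it is about 60° at the start and about 70° at the end. On the twist at the start the forecaster said 68°, which is about 8° too wide. At the saddle point the torsion angle C4-N6-C7-C8 comes to -170°.

How tight do the contacts get? At the saddle point, where C4 meets C5, H1···H5 is down to 1.82 Å. At the transition state, where N2 meets C8, N2···H3 is down to 2.28 Å.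

And what of the bond itself and its neighbouring angle? N6-C7 comes to 1.44 Å in the transition state, against 1.43 Å at the start and 1.43 Å at the end. The angle N6-C7-C5 keeps the value 118° from start to end.

The potential approximates ωB97M-V in def2-TZVPD. Where does the path finish? The end lies at 0.7 kcal/mol in electronic energy against the start, which counts as level. The free energy of the step at 298 K comes to 0.6 kcal/mol. Only this passage was computed, not the one that brings C4 past C8.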